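`C[CH:6]=[N+:8]=[N-:5].O=[N+]([O-])c1ccc([C:1](c2ccccc2)=[S:4])cc1`

Look first at what sits on the reacting atoms: C6 carries a methyl group and one hydrogen, while C1 carries a phenyl ring and a second phenyl ring with a nitro group para to C1. Here is the whole step as drawn: `C[CH:6]=[N+:8]=[N-:5].O=[N+]([O-])c1ccc([C:1](c2ccccc2)=[S:4])cc1>>C[C@@H:6]1[N:8]=[N:5][C@:1](c2ccccc2)(c2ccc([N+](=O)[O-])cc2)[S:4]1`.

As drawn, from left to right, this step is a 1,3-dipolar cycloaddition of a diazo compound to a thiocarbonyl group. The other way round in which these two partners could join is not computed here, so this calculation says nothing on which way round is preferred.

What do you have on the left? The first molecule is diazoethane, a chain of C6, N8 and N5 with a formal plus charge on N8 and a formal minus charge on N5. The second is a diaryl thioketone, in which S4 stands at the end of a double bond to C1. And on the right? You have one molecule, built around a ring of five atoms, namely S4, C6, N8, N5 and C1, with a double bond between N8 and N5. Which bonds are new? There are two. C6-S4 forms, joining the carbon end of the diazo chain to sulfur, and N5-C1 forms, joining the terminal nitrogen to the carbon of the thiocarbonyl group. What becomes of the double bonds at the reacting carbons? C6-N8 drops to a single bond, and S4-C1 drops to a single bond. The formal charges on N8 and N5 are gone on the right. C6 and C1, each doubly bonded on the left, are each bonded to four different groups on the right, and the drawing gives both as stereocentres with a defined configuration.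

Only the level of the energy changes: the geometries are those of B3LYP-D3(BJ)/def2-SVP; electronic energies in the gas phase are used throughout; by reaction energy is meant the difference between the separate, relaxed molecules of the two sides. The reaction energy of this step is -29.6 kcal/mol at M06-2X/def2-TZVP, -34.2 kcal/mol at ωB97M-V/def2-TZVP, a shift of -4.6 kcal/mol. Within the class, over 71 counted steps, shifts run from -4.0 kcal/mol to -2.6 kcal/mol in eight cases of ten, with a median of -3.3 kcal/mol; this step is not among those counted; it lies under that span. As to a further step of the class, the reaction energy at ωB97M-V/def2-TZVP is estimated as the one at M06-2X/def2-TZVP less 3.3 kcal/mol, allowing 0.7 kcal/mol (how far the span above reaches from its median); the margin tells how well the one level can stand in for the other in this class, not how accurate either is. On this step: -29.6 kcal/mol less 3.3 kcal/mol gives -32.9 kcal/mol; at ωB97M-V/def2-TZVP the calculation gives -34.2 kcal/mol; 1.3 kcal/mol apart, outside the margin.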